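Of the reacting atoms in `C[C:6]1=[C:1](c2cccc([N+](=O)[O-])c2)[CH2:2][C:5](=O)[O:9][CH2:4]1>>C[C:6]([C:1](c1cccc([N+](=O)[O-])c1)=[CH2:2])=[CH2:4].O=[C:5]=[O:9]`, C1 bears a phenyl ring with a nitro group meta to the point of attachment, and its ring neighbour C6 bears a methyl group. The step drawn here, read from left to right, is a retro-hetero-Diels-Alder loss of carbon dioxide from a 3,6-dihydro-2-pyranone to a diene. The reactant `C[C:6]1=[C:1](c2cccc([N+](=O)[O-])c2)[CH2:2][C:5](=O)[O:9][CH2:4]1` is a cyclic ester with a six-membered ring, and the ring runs through C6, C1, C2, C5, O9 and C4 back to C6. C5 is the carbonyl carbon: it carries an exocyclic oxygen and is singly bonded to the ring oxygen O9 and to the methylene carbon C2. C4 is the other methylene carbon, and it links O9 to C6. C1 and C6 share the one carbon-carbon double bond of the ring, so C2 and C4 each stand directly beside the alkene. In the step, C2-C5 breaks and C4-O9 breaks. These two cuts divide the ring into a four-carbon chain, C2, C1, C6 and C4, and a unit made of C5, O9 and the carbonyl oxygen. Within the chain, C2-C1 rises to a double bond, C6-C4 rises to a double bond, and C1-C6 drops to a single bond. Within the other unit, O9-C5 rises to a double bond. No atom pair gains a bond that it lacked in the reactant, and no hydrogen changes place. The aryl ring, its nitro group and the methyl group keep their bonds throughout. The new molecules are `[CH2:4]=[C:6](C)[C:1](=[CH2:2])c1cccc([N+](=O)[O-])c1`, with methylene ends at C2 and C4, and `O=[C:5]=[O:9]`, in which C5 bears two double bonds to oxygen. Geometries from B3LYP-D3(BJ)/def2-SVP; on them electronic energies in the gas phase, barriers from the reactant at its lowest located minimum. This step's barrier reads 38.6 kcal/mol at B3LYP-D3(BJ)/def2-SVP and 35.8 kcal/mol at B3LYP-D3(BJ)/def2-TZVP, a move by -2.8 kcal/mol. Its class, 476 steps computed alike, has a median of -2.9 kcal/mol for that change, with eight of ten from -3.5 kcal/mol to -2.3 kcal/mol: this step lies inside that span. What to allow for on a next step of this class computed alike: 0.6 kcal/mol around the barrier at B3LYP-D3(BJ)/def2-SVP with the class's median added, as in eight of ten or more of these steps. Tried on this step: 35.7 kcal/mol expected, 35.8 kcal/mol found at B3LYP-D3(BJ)/def2-TZVP: off by 0.1 kcal/mol, inside the allowance. B3LYP-D3(BJ)/def2-TZVP puts this step's barrier too low: on the same geometries ωB97M-V/def2-TZVP gives 44.5 kcal/mol.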